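Look first at what sits where in `O=c1o[cH:3][cH:7][cH:4][cH:2]1.O=C/[CH:6]=[CH:8]/Cl>>O=C[C@H:6]1[C@@H:2]2C(=O)O[C@@H:3]([CH:7]=[CH:4]2)[C@@H:8]1Cl`. C2 stands beside the ring carbonyl carbon, and C3 is bonded to the ring oxygen. C6 carries the aldehyde group and C8 carries the chlorine. The step drawn here, read from left to right, is a Diels-Alder reaction of a 2-pyrone with an alkene. Two bonds form, C2-C6 and C3-C8. C4-C7 rises to a double bond, while C6-C8, C2-C4 and C7-C3 drop to single bonds.

The forecaster reasoned that both partners were electron-poor. The forecaster thought the lactone carbonyl would deactivate the ring as a diene, and it expected a cost for the ring delocalization given up. It expected the aldehyde on C6 to help and the chlorine on C8 to add some cost. The forecaster judged that neither partner was polarized in the complementary sense, so it expected a barrier higher than in an ordinary activated case. The forecaster reasoned that the product would trade two pi bonds for two sigma bonds. It expected the product to pay for the lost delocalization and for the oxygen-bridged bicyclic lactone, so it expected a moderately downhill step.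

Now an energy is needed: here the level is ωB97M-V/def2-TZVP//B3LYP-D3(BJ)/def2-SVP in the gas phase, energies are told in electronic energy and a barrier is measured from the separated molecules, save where something else is named. For the climb to the saddle point, the calculation finds a barrier of 20.3 kcal/mol at ωB97M-V/def2-TZVP//B3LYP-D3(BJ)/def2-SVP in the gas phase, in electronic energy, above the separated molecules. The blind forecast of 26.0 kcal/mol for the barrier in electronic energy above the separated molecules at ωB97M-V/def2-TZVP//B3LYP-D3(BJ)/def2-SVP in the gas phase proved 5.7 kcal/mol too high.

The same saddle point can be quoted in other kinds of energy. The first of these is a barrier of 21.7 kcal/mol at ωB97M-V/def2-TZVP//B3LYP-D3(BJ)/def2-SVP in the gas phase, in electronic energy with zero-point energy, above the separated molecules. The enthalpy of activation is the heat content of the saddle point minus that of the starting molecules, with vibrational energy and thermal motion counted in. By that measure the step needs a barrier of 21.0 kcal/mol at ωB97M-V/def2-TZVP//B3LYP-D3(BJ)/def2-SVP in the gas phase, in enthalpy, above the separated molecules. Free energy is the next kind, with a barrier of 35.2 kcal/mol at ωB97M-V/def2-TZVP//B3LYP-D3(BJ)/def2-SVP in the gas phase, in free energy (harmonic, 1 atm), above the separated molecules. A separate treatment of the low modes gives a barrier of 35.6 kcal/mol at ωB97M-V/def2-TZVP//B3LYP-D3(BJ)/def2-SVP in the gas phase, in free energy (low modes after Grimme, 1 atm), above the separated molecules. Changing the standard state gives a barrier of 33.3 kcal/mol at ωB97M-V/def2-TZVP//B3LYP-D3(BJ)/def2-SVP in the gas phase, in free energy (harmonic, 1 M), above the separated molecules, and changing both gives a barrier of 33.7 kcal/mol at ωB97M-V/def2-TZVP//B3LYP-D3(BJ)/def2-SVP in the gas phase, in free energy (low modes after Grimme, 1 M), above the separated molecules.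

The count can also start from the two molecules already gathered as a pair. From that minimum the step needs a barrier of 25.1 kcal/mol at ωB97M-V/def2-TZVP//B3LYP-D3(BJ)/def2-SVP in the gas phase, in electronic energy, above the complex of the two partners. The same start also carries a barrier of 29.1 kcal/mol at ωB97M-V/def2-TZVP//B3LYP-D3(BJ)/def2-SVP in the gas phase, in free energy (harmonic, 1 M), above the complex of the two partners. Counted from the complex of the two partners the barrier in electronic energy at B3LYP-D3(BJ)/def2-SVP in the gas phase is 7.1 kcal/mol higher than counted from the separated molecules. One caution: in a basis of this size each partner borrows the other's basis functions once the two are close, which lowers the complex and the transition state by a few kcal/mol against the separated molecules (basis-set superposition).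

Now to where the step leads. The step delivers a -27.7 kcal/mol reaction energy at ωB97M-V/def2-TZVP//B3LYP-D3(BJ)/def2-SVP in the gas phase, in electronic energy, between the separate, relaxed molecules of the two sides. The blind forecast of -15.0 kcal/mol for the reaction energy in electronic energy between the separate, relaxed molecules of the two sides at ωB97M-V/def2-TZVP//B3LYP-D3(BJ)/def2-SVP in the gas phase proved 12.7 kcal/mol too high. The path has a -22.9 kcal/mol reaction energy at ωB97M-V/def2-TZVP//B3LYP-D3(BJ)/def2-SVP in the gas phase, in electronic energy, between the minima at the two ends of the path. The geometry method has a -15.3 kcal/mol reaction energy at B3LYP-D3(BJ)/def2-SVP in the gas phase, in electronic energy, between the minima at the two ends of the path.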